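`C[NH:5][CH3:6].CC(N)[CH:1]=[CH2:2]`

C2-H6 and C1-H5 have to form, in this reaction: `C[NH:5][CH3:6].CC(N)[CH:1]=[CH2:2]>>C[N:5]=[CH2:6].CC(N)[CH2:1][CH3:2]`. C6-H6 and N5-H5 have to break. The class of this step gathers steps that start from two molecules, drawn from a public data set and recomputed alike, in each of which, as here, two carbon-hydrogen bonds form, a carbon-hydrogen bond breaks, a hydrogen-nitrogen bond breaks, a carbon-nitrogen single bond becomes a double bond and a carbon-carbon double bond becomes a single bond. The sorting looks at the changing bonds and at which of them share an atom, at nothing beyond in the molecules; the members hold up to 10 non-hydrogen atoms.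

What are the two molecules? The first, `C[NH:5][CH3:6]`, is dimethylamine. N5 bears H5 and two methyl groups, and C6 is the carbon of one of those groups, with H6 among its three hydrogens. The second, `[CH2:2]=[CH:1]C(C)N`, is a primary amine whose amino-bearing carbon also holds a methyl group and a vinyl group. The double bond of that vinyl group joins C1 and C2. C2 is the methylene end, with two hydrogens, and C1 bears one hydrogen and the amino-bearing carbon.

Where does each hydrogen go? H6 moves from carbon to carbon: C6-H6 breaks and C2-H6 forms. H5 moves from nitrogen to carbon: N5-H5 breaks and C1-H5 forms.

What happens to the bonds between the heavy atoms? C6-N5 rises to a double bond, and C1-C2 drops to a single bond. At the saddle point, C2, H6, C6, N5, H5 and C1 form a ring of six atoms.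

What comes out? The products are the imine `[CH2:6]=[N:5]C` and sec-butylamine, `[CH3:2][CH2:1]C(C)N`. N5 now bears its methyl group and a double bond to C6, which holds two hydrogens; C1 holds two hydrogens and C2 three.

Gas phase, electronic energies, barriers from the separated molecules; the geometries come from B3LYP-D3(BJ)/def2-SVP. -5.8 kcal/mol: by so much this step's barrier moves from B3LYP/def2-SVP, 39.9 kcal/mol, to B3LYP-D3(BJ)/def2-SVP, 34.1 kcal/mol. Its class, 62 steps computed alike, has a median of -5.6 kcal/mol for that change, with eight of ten from -6.9 kcal/mol to -4.6 kcal/mol: this step lies inside that span. The barrier at B3LYP-D3(BJ)/def2-SVP of a next step computed alike is estimated by its barrier at B3LYP/def2-SVP with the class's median added, give or take 1.3 kcal/mol: of the steps counted, eight of ten or more bear that out. If nothing is added, this step's barrier at B3LYP/def2-SVP is 5.8 kcal/mol off the one at B3LYP-D3(BJ)/def2-SVP; with the median added the sum reads 34.3 kcal/mol and misses by 0.2 kcal/mol: within the allowance. This step belongs to the 62 steps counted.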